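The bonds to be made in `O=[N+]([O-])c1cccc([N:1]=[N+:6]=[N-:3])c1.FC(F)C[C:7]#[CH:5]>>O=[N+]([O-])c1cccc(-[n:1]2[n:6][n:3][c:7](CC(F)F)[cH:5]2)c1` are N1-C5 and N3-C7, and the drawing marks no bond as broken. N1 is the azide nitrogen that carries the aryl ring with the nitro group, N3 is the terminal nitrogen of the azide chain, and N6 stands between them. C5 is the alkyne carbon that carries hydrogen, and C7 is the alkyne carbon that carries the chain with the two fluorine atoms. In the product, N1, N6, N3, C7 and C5 make up a five-membered ring, with the aryl ring on N1 and the fluorinated chain on C7. The step drawn here, read from left to right, is a 1,3-dipolar cycloaddition of an azide to an alkyne.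

The saddle point and the minima on both sides were optimised at B3LYP-D3(BJ)/def2-SVP in gas phase, and each other level in this paragraph is a single point on those structures. Two questions stand open. How high is the barrier to forming N1-C5 and N3-C7? How far does that number differ from level to level, for the barrier and for the reaction energy? Energies are given in electronic energy at B3LYP-D3(BJ)/def2-SVP in the gas phase and a barrier is counted from the separated molecules, unless something else is named. For the optimised structures, the calculation finds a 13.8 kcal/mol barrier above the separated molecules, in electronic energy at B3LYP-D3(BJ)/def2-SVP in the gas phase. Between the two sides stands a -73.0 kcal/mol reaction energy between the separate, relaxed molecules of the two sides, in electronic energy at B3LYP-D3(BJ)/def2-SVP in the gas phase.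

The single points open with B3LYP/6-31G(d). The step there has an 18.1 kcal/mol barrier above the separated molecules, in electronic energy at B3LYP/6-31G(d)//B3LYP-D3(BJ)/def2-SVP in the gas phase. Alongside it comes a -69.0 kcal/mol reaction energy between the separate, relaxed molecules of the two sides, in electronic energy at B3LYP/6-31G(d)//B3LYP-D3(BJ)/def2-SVP in the gas phase. In electronic energy in the gas phase, the change from B3LYP-D3(BJ)/def2-SVP to B3LYP/6-31G(d)//B3LYP-D3(BJ)/def2-SVP raises the barrier, counted from the separated molecules, by 4.3 kcal/mol.

The next functional name brings two levels, taken one basis set after the other, and M06-2X/6-31G(d) is the opening one. Its single point yields an 18.3 kcal/mol barrier above the separated molecules, in electronic energy at M06-2X/6-31G(d)//B3LYP-D3(BJ)/def2-SVP in the gas phase. The two ends of the step are then separated by a -77.9 kcal/mol reaction energy between the separate, relaxed molecules of the two sides, in electronic energy at M06-2X/6-31G(d)//B3LYP-D3(BJ)/def2-SVP in the gas phase. In electronic energy in the gas phase, the change from B3LYP-D3(BJ)/def2-SVP to M06-2X/6-31G(d)//B3LYP-D3(BJ)/def2-SVP raises the barrier, counted from the separated molecules, by 4.5 kcal/mol.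

The second of the pair is M06-2X/6-311+G(d,p). On the same structures, the step has a 20.0 kcal/mol barrier above the separated molecules, in electronic energy at M06-2X/6-311+G(d,p)//B3LYP-D3(BJ)/def2-SVP in the gas phase. Beside it stands a -71.7 kcal/mol reaction energy between the separate, relaxed molecules of the two sides, in electronic energy at M06-2X/6-311+G(d,p)//B3LYP-D3(BJ)/def2-SVP in the gas phase. In electronic energy in the gas phase, the change from B3LYP-D3(BJ)/def2-SVP to M06-2X/6-311+G(d,p)//B3LYP-D3(BJ)/def2-SVP raises the barrier, counted from the separated molecules, by 6.2 kcal/mol.

Two levels remain, PBE0-D3(BJ)/def2-TZVP and then ωB97X-D/def2-TZVP. The saddle point in the opening one of these comes out with a 16.9 kcal/mol barrier above the separated molecules, in electronic energy at PBE0-D3(BJ)/def2-TZVP//B3LYP-D3(BJ)/def2-SVP in the gas phase. The two sides show a -75.5 kcal/mol reaction energy between the separate, relaxed molecules of the two sides, in electronic energy at PBE0-D3(BJ)/def2-TZVP//B3LYP-D3(BJ)/def2-SVP in the gas phase. In electronic energy in the gas phase, the change from B3LYP-D3(BJ)/def2-SVP to PBE0-D3(BJ)/def2-TZVP//B3LYP-D3(BJ)/def2-SVP raises the barrier, counted from the separated molecules, by 3.1 kcal/mol.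

The closing single point gives a 21.9 kcal/mol barrier above the separated molecules, in electronic energy at ωB97X-D/def2-TZVP//B3LYP-D3(BJ)/def2-SVP in the gas phase. With it goes a -71.5 kcal/mol reaction energy between the separate, relaxed molecules of the two sides, in electronic energy at ωB97X-D/def2-TZVP//B3LYP-D3(BJ)/def2-SVP in the gas phase. In electronic energy in the gas phase, the change from B3LYP-D3(BJ)/def2-SVP to ωB97X-D/def2-TZVP//B3LYP-D3(BJ)/def2-SVP raises the barrier, counted from the separated molecules, by 8.1 kcal/mol.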